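`C[C@@H]1C[C@H](C)[O:6][CH2:9]1`

Three bonds are at stake as the structures are drawn. C9-H9a breaks, C9-H9b breaks, and H9a-H9b forms. Both hydrogens leave the same carbon, the ring methylene group next to the ring oxygen O6 in `C[C@@H]1C[C@H](C)[O:6][CH2:9]1`.

What is left behind? The five-membered ring stays closed and keeps its two methyl groups. C9 now carries a formal negative charge and O6 a formal positive one, and C9-O6 rises to a double bond in the drawing of `C[C@@H]1C[C@H](C)[O+:6]=[C-:9]1`. The second product is `[H][H]`.

Which atoms take part at the saddle point? The reacting atoms are C9, H9a and H9b, and at the saddle point they form a ring of three atoms.

Where do the geometries come from? The saddle point and the minima on both sides of it were optimised at B3LYP-D3(BJ)/def2-SVP in the gas phase. Every other level is a single point on those geometries.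

How high is the climb at the level of the optimisation? A convention is needed at this point: what follows is electronic energy at B3LYP-D3(BJ)/def2-SVP in the gas phase wherever nothing else is named, with each barrier counted from the minimum at the reactant end of the path. For the loss of the two hydrogens from C9 the calculation gives a barrier of 82.6 kcal/mol in electronic energy above the minimum at the reactant end of the path at B3LYP-D3(BJ)/def2-SVP in the gas phase. For the whole step it gives a reaction energy of 71.4 kcal/mol in electronic energy between the minima at the two ends of the path at B3LYP-D3(BJ)/def2-SVP in the gas phase.

What does the same functional give when the dispersion term is left out? The calculation then yields a barrier of 83.7 kcal/mol in electronic energy above the minimum at the reactant end of the path at B3LYP/def2-SVP//B3LYP-D3(BJ)/def2-SVP in the gas phase. The reaction energy is the next quantity, and the calculation puts it at a reaction energy of 71.0 kcal/mol in electronic energy between the minima at the two ends of the path at B3LYP/def2-SVP//B3LYP-D3(BJ)/def2-SVP in the gas phase. As for the term itself, at B3LYP-D3(BJ)/def2-SVP, in electronic energy, the D3(BJ) dispersion term lowers the barrier, counted from the minimum at the reactant end of the path, by 1.1 kcal/mol.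

What does the other functional, with its other basis set, make of the same saddle point? There the calculation gives a barrier of 89.3 kcal/mol in electronic energy above the minimum at the reactant end of the path at M06-2X/def2-TZVP//B3LYP-D3(BJ)/def2-SVP in the gas phase. For the step from end to end it gives a reaction energy of 70.9 kcal/mol in electronic energy between the minima at the two ends of the path at M06-2X/def2-TZVP//B3LYP-D3(BJ)/def2-SVP in the gas phase.

How does that barrier stand against the one at the level of the geometry? By the calculation, going from B3LYP-D3(BJ)/def2-SVP to M06-2X/def2-TZVP//B3LYP-D3(BJ)/def2-SVP, in electronic energy in the gas phase, raises the barrier, counted from the minimum at the reactant end of the path, by 6.7 kcal/mol.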